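As drawn, `[H]/N=[CH:3]/[C:1](=C)/[N:4]=[N:8]/N` has C1 at its centre. C1 carries a terminal methylene group through a double bond, the imine carbon C3 through a single bond, and N4 through another single bond. N4 is doubly bonded to N8, and N8 bears an amino group. C3 is an imine carbon with one hydrogen of its own and an N-H group on its nitrogen.

What has to happen to reach `[H]/N=[CH:3]/[N:4]([N:8]=[NH2+])[C-:1]=C`? In the product C3 sits on N4 and is detached from C1. The C1-C3 bond breaks, and the C3-N4 bond forms. The imine group therefore moves from C1 to the neighbouring atom N4, while C1 stays attached to N4 and keeps its methylene group.

What do the formal charges look like afterwards? The product is drawn with a negative charge on C1 and a positive charge on the terminal nitrogen next to N8. N4 now has three single bonds, to C1, C3 and N8, so N4-N8 drops to a single bond, while the bond from N8 to the terminal nitrogen rises to a double bond. The reactant is drawn free of formal charges.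

How high is the saddle point of this shift, and where does the product lie? A convention comes before any energy: unless something else is named, an energy here is an electronic energy at B3LYP-D3(BJ)/def2-SVP in the gas phase, and a barrier is counted from the minimum at the reactant end of the path. The saddle point and the minima on both sides were optimised at B3LYP-D3(BJ)/def2-SVP, and there the computed values are a barrier of 81.7 kcal/mol in electronic energy above the minimum at the reactant end of the path at B3LYP-D3(BJ)/def2-SVP in the gas phase and a 53.0 kcal/mol reaction energy in electronic energy between the minima at the two ends of the path at B3LYP-D3(BJ)/def2-SVP in the gas phase.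

What does a single point at M06-2X/def2-TZVP on these structures give? The calculation finds a barrier of 84.8 kcal/mol in electronic energy above the minimum at the reactant end of the path at M06-2X/def2-TZVP//B3LYP-D3(BJ)/def2-SVP in the gas phase, beside a 58.9 kcal/mol reaction energy in electronic energy between the minima at the two ends of the path at M06-2X/def2-TZVP//B3LYP-D3(BJ)/def2-SVP in the gas phase. As for the shift, going from B3LYP-D3(BJ)/def2-SVP to M06-2X/def2-TZVP//B3LYP-D3(BJ)/def2-SVP, in electronic energy in the gas phase, raises the barrier, counted from the minimum at the reactant end of the path, by 3.0 kcal/mol.

And the remaining level, ωB97M-V/def2-TZVP? Here the single points yield a barrier of 87.8 kcal/mol in electronic energy above the minimum at the reactant end of the path at ωB97M-V/def2-TZVP//B3LYP-D3(BJ)/def2-SVP in the gas phase, with a 60.0 kcal/mol reaction energy in electronic energy between the minima at the two ends of the path at ωB97M-V/def2-TZVP//B3LYP-D3(BJ)/def2-SVP in the gas phase. Against the level of the geometry, going from B3LYP-D3(BJ)/def2-SVP to ωB97M-V/def2-TZVP//B3LYP-D3(BJ)/def2-SVP, in electronic energy in the gas phase, raises the barrier, counted from the minimum at the reactant end of the path, by 6.0 kcal/mol.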